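The question: for the step `C/[CH:9]=[CH:3]\O.N[CH:6]=O>>C[CH2:9][CH:3](O)[C:6](N)=O`, what barrier do two kinds of calculation give on one set of geometries, how does this step stand among its like, and what is to be allowed for on a next step of the class?

In this step a carbon-carbon bond forms, a carbon-hydrogen bond forms, a carbon-hydrogen bond breaks and a carbon-carbon double bond becomes a single bond; the steps of its class, steps that start from two molecules, taken from a public data set and computed anew, all share this pattern of bonds between the same elements. The sorting looks at the changing bonds and at which of them share an atom, at nothing beyond in the molecules; the members hold up to 10 non-hydrogen atoms.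

C9-H6 and C3-C6 have to be made, C6-H6 has to be broken, and C3-C9 drops to a single bond. One reactant, `C/[CH:9]=[CH:3]\O`, is an enol: C3 carries the hydroxyl group and one hydrogen, C9 carries a methyl group and one hydrogen, and the methyl and hydroxyl groups are drawn cis across the double bond. The other reactant, `N[CH:6]=O`, is formamide: C6 carries H6, a doubly bonded oxygen and an amino group. At the saddle point the reacting atoms form a ring of four atoms: C3, C9, H6 and C6. In the product, `C[CH2:9][CH:3](O)[C:6](N)=O`, C9 is a methylene carbon bearing the former H6 beside its methyl group, C3 bears the hydroxyl group, one hydrogen and the new bond to C6, and C6 is the carbon of a primary amide group.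

Barriers from the separated molecules, in electronic energy, in the gas phase, on geometries optimised at B3LYP-D3(BJ)/def2-SVP. The barrier of this step: 65.2 kcal/mol at B3LYP-D3(BJ)/def2-SVP; 66.3 kcal/mol at ωB97M-V/def2-TZVP; the move, +1.1 kcal/mol. Over 86 steps of the class, computed alike, that change has a median of +3.6 kcal/mol; its middle eight tenths run from +1.1 kcal/mol to +5.8 kcal/mol: this step lies at the lower edge of that span. What carries over to a next step computed alike is the barrier at B3LYP-D3(BJ)/def2-SVP plus the class's median, with an allowance of 2.5 kcal/mol, as an estimate of the barrier at ωB97M-V/def2-TZVP: the sum lay that near in eight of ten or more of the steps counted. This step's own barriers, 65.2 kcal/mol at B3LYP-D3(BJ)/def2-SVP and 66.3 kcal/mol at ωB97M-V/def2-TZVP, differ by 1.1 kcal/mol; with the median added the sum reads 68.8 kcal/mol and misses by 2.5 kcal/mol: within the allowance; here the barrier at B3LYP-D3(BJ)/def2-SVP taken as it is lies nearer than the sum. This step is itself among the 86 steps counted.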